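`C[C@H]1[O:2][CH2:5][C:3]1=O>>C[C@@H]([O+:2]=[CH-:5])[CH:3]=O`

As drawn, the reactant is a four-membered ring of one oxygen and three carbons, with a methyl group on one ring carbon and a ketone on the next. The product is an open chain with an aldehyde group. C5-C3 breaks, C5-H5 breaks and C3-H5 forms.

In the order reactant end of the path, transition state, product end, the bonds that change have these Wiberg orders (IAO basis, at B3LYP-D3(BJ)/def2-SVP): C3-H5 0.01, 0.79, 0.89; C5-H5 0.93, 0.09, 0.01; C5-C3 0.95, 0.64, 0.05; O2-C5 0.96, 1.49, 1.52.

C5-H5 is a bond of the ring methylene group, and C5-C3 joins that methylene carbon to the carbonyl carbon. By the computed bond orders, at the transition state C5-H5, which breaks, has gone through 91% of its change in bond order, the most among the bonds that form or break, and C5-C3, which breaks, through 34%, the least.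

The IAO charges on the named atoms, at B3LYP-D3(BJ)/def2-SVP, in e, again at the reactant end of the path, the transition state and the product end: O2 -0.42, -0.22, -0.21; C5 -0.10, 0.06, -0.17; H5 0.14, 0.08, 0.10; C3 0.37, 0.19, 0.26.

C5 is the methylene carbon between the ring oxygen and the ketone, drawn with a formal negative charge in the product. In the calculation, at the transition state C5 is more positive than at the reactant end of the path, by 0.16 e, and than at the product end, by 0.23 e.

C3 is the carbonyl carbon, part of the ketone in the reactant and of the aldehyde group in the product. The calculation finds that on the way to the transition state C3 has become more negative by 0.18 e: the largest such shift among the named atoms.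

O2 is the ring oxygen, bonded to the methyl-bearing carbon and to C5, and drawn with a formal positive charge in the product. For the same stretch of the path, among the named atoms O2 has become more positive by 0.20 e on the way to the transition state, more than any other.

The Wiberg orders of an atom's own changing bonds, summed at the reactant end of the path, then at the transition state, then at the product end: C5 (C5-H5, C5-C3 and O2-C5): 2.84, 2.22, 1.58, with a value at the transition state that is neither its lowest nor its highest by as much as 0.10; C3 (C3-H5 and C5-C3): 0.96, 1.43, 0.94, with its highest value at the transition state.

Of every 100 labelled carbon and hydrogen atoms, in the steps computed for this set as this one was, that have two or more changing bonds and are more positive at the transition state than at either end of the path, the sum of these bonds' orders is lowest at the transition state, by 0.10 or more against both ends, in 84, neither lowest nor highest by that much in 15, and highest in 1; C5 is one of the 15 in which it is neither.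

Opening the ring at C5-C3 with the hydrogen H5 passing to the carbonyl carbon has, in the computed model, a barrier in electronic energy above the minimum at the reactant end of the path at ωB97M-V/def2-TZVP//B3LYP-D3(BJ)/def2-SVP in the gas phase that comes to 64.4 kcal/mol.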